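In `CC(C)C[C:8](=[S:3])[O:2][c:6]1ccccc1>>CC(C)C[C:8]([S:3][c:6]1ccccc1)=[O:2]`, the reacting atoms stand between two carbon groups: C8 carries an isobutyl group, attached through its methylene carbon, and C6 is a carbon of an otherwise unsubstituted phenyl ring. The step drawn here, read from left to right, is a 1,3 shift of an aryl group from oxygen to sulfur in O-aryl thiono compounds. The reactant is one neutral molecule with no formal charge on any atom. C8 has three neighbours: the methylene carbon, S3 through a double bond and O2 through a single bond. S3 is bonded to C8 alone, and O2 joins C8 to C6. The methylene carbon bears two hydrogens and is joined to a carbon with two methyl groups, and each of the five remaining ring carbons bears one hydrogen. The bond changes involve four atoms: C6, O2, C8 and S3. At the ring carbon, C6-O2 breaks and C6-S3 forms, the new bond of the product `CC(C)C[C:8](=[O:2])[S:3][c:6]1ccccc1`. Between the two heteroatoms, O2-C8 rises to a double bond and C8-S3 drops to a single bond, leaving O2 with C8 as its one neighbour and S3 with two, C8 and C6. The class here is one where one molecule passes through the saddle point; the barriers stand above the reactant at its lowest located minimum, and B3LYP-D3(BJ)/def2-SVP supplied energies, geometries and harmonic frequencies, for an ideal gas at 298.15 K and 1 atm. A Gibbs free energy of activation adds to the electronic barrier the changes in zero-point energy, thermal enthalpy and, times minus the temperature, entropy. This step's barrier: 41.6 kcal/mol in electronic energy, 40.4 kcal/mol in free energy; the correction is -1.2 kcal/mol. In the 253 steps counted for this class the median correction is -1.1 kcal/mol, four in five from -1.8 kcal/mol to -0.4 kcal/mol; this step's correction lies inside that range. A margin of 0.7 kcal/mol around the electronic barrier less 1.1 kcal/mol took in at least four in five of these steps: keep it for a further step. 41.6 kcal/mol less 1.1 kcal/mol leaves 40.5 kcal/mol; computed: 40.4 kcal/mol; the gap, 0.1 kcal/mol, lies inside the margin.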